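What could the forecaster see, and what not? It could see the drawn structures: the reactant `C[C:8](=O)[C:3](C)(N)[NH:2][CH:1]=[O:4]`, and the three products, `[C-]#[O+]`, `[H]/N=C(\C)N` and `CC=O`. It was told which bonds change, at which level and in which medium. It saw no energy, no distance and no bond order.

What do the drawings alone say? C3 carries a methyl group, an amino group, the acetyl carbon C8 and the nitrogen N2. N2 carries the formyl carbon C1, and C1 carries H1 and O4. In the reaction C1-H1 breaks, N2-C1 breaks, C3-C8 breaks, and C8-H1 forms. The whole reads `C[C:8](=O)[C:3](C)(N)[NH:2][CH:1]=[O:4]>>[O+:4]#[C-:1].[H]/[N:2]=[C:3](\C)N.C[CH:8]=O`. Five of the six named atoms, C8, C3, N2, C1 and H1, make up a ring at the transition state. O4 stands outside that ring.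

From this the forecaster reasoned toward a barrier. It reasoned that three bonds would have to be given up against one new bond. The forecaster thought that the amide unit would resist being taken apart, and that the formyl carbon-hydrogen bond would be costly to cleave. It expected the hydrogen to travel as a hydride to the ketone carbon across a tight cyclic array. The forecaster judged that the amino group on C3 and the three closed-shell products would help the fragmentation along. On balance the barrier was expected to be like that of a thermal retro-ene fragmentation of an unactivated substrate.

Then the geometry. The forecaster pictured the hydrogen roughly midway between its two carbons. It expected the hydrogen to lie somewhat further from C1, since that bond should already be loosening toward carbon monoxide. With the transfer about midway, the forecaster concluded that the transition state would be central.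

What has to be known before any of this can be weighed? Whether the saddle point really belongs to a hydrogen moving between two carbons. The optimised structure has a single imaginary frequency of 869i cm-1. Within that motion, of the stretching of the four forming and breaking bonds in the imaginary mode, C8-H1 makes up 47%, and of the stretching of the four forming and breaking bonds in the imaginary mode, C1-H1 makes up 44%.

Where does H1 stand? On the side of the acceptor carbon the calculation finds a C8-H1 distance of 1.27 Å at the transition state. The forecast of 1.32 Å for C8-H1 came out 0.05 Å too long, which counts as a hit. On the side of the donor carbon the saddle point shows a C1-H1 distance of 1.54 Å, against a C1-H1 distance of 1.12 Å at the reactant end of the path. For this second distance, the blind forecast of 1.40 Å for C1-H1 at the transition state came out 0.14 Å too short, which counts as a hit.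

What of the two bonds between heavy atoms? In the computed geometry there is a C3-C8 distance of 2.25 Å and an N2-C1 distance of 1.50 Å.

How high is the saddle point? A convention comes before the number: barriers are counted from the minimum at the reactant end of the path; unless something else is named they are given in electronic energy, in the gas phase, at ωB97M-V/def2-TZVP//B3LYP-D3(BJ)/def2-SVP. The climb comes out as a barrier in electronic energy above the minimum at the reactant end of the path at ωB97M-V/def2-TZVP//B3LYP-D3(BJ)/def2-SVP in the gas phase that comes to 76.6 kcal/mol. On the height, the blind forecast of 52.0 kcal/mol for the barrier in electronic energy above the minimum at the reactant end of the path at ωB97M-V/def2-TZVP//B3LYP-D3(BJ)/def2-SVP in the gas phase came out 24.6 kcal/mol too low. The ends of the path are separated by a reaction energy in electronic energy between the minima at the two ends of the path at ωB97M-V/def2-TZVP//B3LYP-D3(BJ)/def2-SVP in the gas phase that comes to 17.1 kcal/mol.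

How far have the bonds come at that point? Lengths do not answer this; bond orders do, and the bond orders are of Wiberg's kind, in the IAO basis and the charges are IAO charges, at B3LYP-D3(BJ)/def2-SVP. For the hydrogen, C8-H1 has covered 62% of the way to its product bond order at the transition state, and C1-H1 has covered 62% of the way to its product bond order. For the heavy atoms, C3-C8 has covered 71% of the way to its product bond order, and N2-C1 has covered 23% of the way to its product bond order. Over all of them, the four forming and breaking bonds have made 55% of their change in bond order on average. As to where on the path the saddle point lies, the blind forecast that the transition state would be central holds: this is a central transition state.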